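Let us begin with what the forecaster could see, and what not. It had the two drawn reactants, `[H]/[N:7]=[N:9]/OC` and `C[CH2:4][CH:1](C)[CH3:2]`, the two drawn products, `C[CH:1]=[CH2:2]` and `CO[N:9]([NH2:7])[CH2:4]C`, and the list of bonds that change. It had no number of the calculation at all.

We can read the same drawing ourselves. H2 sits on C2 in the alkane and on N7 in the product. C4, the methylene carbon of the ethyl group, is bonded to C1 in the reactant and to N9 in the product. So H2-N7 and C4-N9 form, C2-H2 and C1-C4 break. C1-C2 rises to a double bond, which leaves propene, and N9-N7 drops to a single bond. The reacting atoms close a ring of six atoms at the transition state.

Now the forecaster's line of thought. The forecaster pictured a cyclic group transfer in which one migrating group would be a hydrogen and the other an alkyl carbon. It reasoned that handing a saturated carbon from C1 to N9 would be very costly, since C4 would have poor overlap with both neighbours. The forecaster thought that the carbon-carbon bond to be given up should be strong and that the alkane would offer nothing to ease its cleavage. It reasoned from double hydrogen transfers to diazenes as a baseline, and it expected the alkyl group to add a further penalty to that baseline. For the hydrogen, the forecaster argued that N7 should become basic as N9 binds C4, and that C2-H2 should become acidic as C1 gives up C4. On that reasoning it expected H2 to sit roughly between its two partners and somewhat closer to C2. The forecaster judged that the transition state would be central.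

The RGD1 data set gives the saddle point and the energies: electronic energies at B3LYP-D3/TZVP in the gas phase, each side as the set optimised it, each molecule on its own. Ours, on the set's geometries, are the bond orders (Wiberg, IAO basis) and the IAO charges, at B3LYP-D3(BJ)/def2-SVP. The set assigned the saddle point to this reaction with a trained classifier, and it reports no path followed from it at a DFT level.

We take the hydrogen at the saddle point and ask where it sits. On the nitrogen side the optimised structure has an H2-N7 distance of 1.17 Å at the transition state. The forecast of 1.40 Å for H2-N7 was 0.23 Å too long. On the carbon side we find a C2-H2 distance of 1.50 Å. As for that second length, the forecast of 1.30 Å for C2-H2 was 0.20 Å too short. The bond orders of this pair come out as an H2-N7 bond order of 0.59 and a C2-H2 bond order of 0.30.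

Next the ethyl carbon. Its two contacts show a C4-N9 distance of 2.43 Å and a C1-C4 distance of 2.39 Å. In shares of change, C4-N9 has made 34% of its change in bond order, and C1-C4 has made 59% of its change in bond order. Setting the two forming bonds side by side: at the transition state, C4-N9 is less advanced than H2-N7. On average the four forming and breaking bonds stand at 57% of their change in bond order at the transition state. On the position of the saddle point, the blind forecast that the transition state would be central holds: the saddle point is central.

What remains on the whiteboard is the energies. Between the two sides the data set has a reaction energy that comes to 18.6 kcal/mol. For the way back there is a reverse barrier above the separate products that comes to 74.9 kcal/mol. In the forward direction the calculation gives a barrier above the separate reactants that comes to 93.4 kcal/mol. The blind forecast of 85.0 kcal/mol for the barrier was 8.4 kcal/mol too low.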